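`C/[CH:6]=[CH:7]\C.O=[C:8](O)[OH:5]`

I begin with what is drawn. C6 and C7 are the two carbons of a double bond. Each of them carries one methyl group. C8 is the central carbon of the second molecule. It bears a doubly bonded oxygen and two hydroxyl groups, and O5 is the oxygen of one of those hydroxyl groups. The reaction as drawn is `C/[CH:6]=[CH:7]\C.O=[C:8](O)[OH:5]>>C[CH:6]([C:8](=O)O)[CH:7](C)[OH:5]`.

I read off the changes. C6-C8 forms. C7-O5 forms. C8-O5 breaks. C7-C6 drops to a single bond. No hydrogen moves. The reacting atoms C6, C7, O5 and C8 make a ring of four atoms at the transition state.

Now for what one would expect from these structures. The forecaster reasoned that a strong carbon-oxygen bond would have to break with nothing to assist it. The forecaster argued that the four-centre geometry would add to the cost. The forecaster inferred a barrier from these two costs. The forecaster pictured the double bond attacking the electrophilic carbon C8. C6-C8 should therefore form ahead of the cleavage of C8-O5. O5 would only then swing across to C7. The forecaster expected a transition state roughly midway. It also expected two stages on the path through one transition state.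

I fix my terms before I walk the path. Barriers are counted from the complex of the two partners; unless something else is named they are given in electronic energy, in the gas phase, at B3LYP-D3(BJ)/def2-SVP. By bond order is meant the Wiberg bond order in the IAO basis.

I look at the three bonds C6-C8, C7-O5 and C8-O5 at the opening of the stretch. At 3% of the stretch of the path in which the bonds change the electronic energy at B3LYP-D3(BJ)/def2-SVP in the gas phase is 27.3 kcal/mol above the complex of the two partners, with C6-C8 at 2.33 Å (bond order 0.07), C7-O5 at 2.34 Å (0.02), C8-O5 at 1.39 Å (0.95).

Where does the transition state lie? The transition state comes at 46% of the stretch of the path in which the bonds change.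

How high is it? The calculation finds a 59.5 kcal/mol barrier in electronic energy above the complex of the two partners at ωB97M-V/def2-TZVP//B3LYP-D3(BJ)/def2-SVP in the gas phase. Next to it stands a 58.6 kcal/mol barrier in electronic energy above the complex of the two partners at B3LYP-D3(BJ)/def2-SVP in the gas phase. The blind forecast of 60.0 kcal/mol for the barrier in electronic energy above the complex of the two partners at B3LYP-D3(BJ)/def2-SVP in the gas phase was 1.4 kcal/mol too high, which counts as a hit.

I take that height as settled and turn to the position. The blind forecast that the transition state would be central holds: the three forming and breaking bonds have made 45% of their change in bond order at the transition state, on average: by that measure (under 40% early, over 60% late) it is central; where it lies on the way, in per cent of the stretch, is another measure.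

In what sequence do the bonds change? The blind forecast that C6-C8 would change before C8-O5 along the path holds: along the path C6-C8 changes before C8-O5. C6-C8 reaches half of its change at 40% of the stretch of the path in which the bonds change, and C8-O5 reaches half of its change at 57% of that stretch. For the bond from O5 to C7, C7-O5 reaches half of its change at 54% of that stretch.

I check the saddle point bond by bond. C6-C8 is further along than C8-O5 at the transition state, and at the transition state, C7-O5 is less advanced than C6-C8. C8-O5 and C7-O5 are about equally far along at the transition state.

Now the shape of the path. The blind forecast that the path would run in two stages does not hold: the path runs in one stage.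

I return to C7-O5 and C8-O5 once more, with C6-C8 beside them, at the far side of the stretch. At 98% of the stretch of the path in which the bonds change the electronic energy at B3LYP-D3(BJ)/def2-SVP in the gas phase is 14.6 kcal/mol above the complex of the two partners, with C6-C8 at 1.55 Å (bond order 0.91), C7-O5 at 1.50 Å (0.90), C8-O5 at 2.05 Å (0.12).

The point at 98% of that stretch is not the path's end: its energy stands 25.6 kcal/mol above the minimum at the product end of the path. The whole step has a reaction energy of -11.0 kcal/mol in electronic energy between the minima at the two ends of the path at B3LYP-D3(BJ)/def2-SVP in the gas phase.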